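At first sight of the structures the forecaster thought of two ketenes closing a ring. I take that thought as my start. As drawn, from left to right, this step is a [2+2] cycloaddition of two ketenes to a 4-alkylidene beta-lactone (the diketene type). I fix the cast next: partner A is `CC(C)(C)C=[C:3]=[O:8]`, which bears C3 and O8, and partner B is `O=[C:5]=[CH:6]C(F)(F)F`, which bears C5 and C6.

Now I read the drawing. The ring has four atoms: C3, O8, C5 and C6. Two bonds form, C6-C3 and C5-O8. C6-C5 drops to a single bond. C3-O8 drops to a single bond as well. C5 keeps its outer oxygen as a carbonyl. C6 keeps the trifluoromethyl group. The tert-butyl group stands on the exocyclic carbon attached to C3.

Here is how the forecaster reasoned. It reasoned that the trifluoromethyl group would turn C5 into a hungry electrophile and C6 into a poor nucleophile. The forecaster judged O8 the readiest donor in the system. The forecaster expected O8 to reach toward C5 and C5-O8 to lead. C6-C3 should then lag and close later. The forecaster concluded that C5-O8 would be the well-formed contact at the transition state and that C6-C3 would be the open one. It guessed a length for each. It judged the transition state central overall, since C5-O8 would be substantially formed while C6-C3 would be beginning. The forecaster argued that bringing two molecules together should cost free energy and that electronic complementarity should ease that cost. It guessed a barrier from that.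

I have a saddle point to read now. It carries a single imaginary frequency of 406i cm-1. I start with the carbon-carbon contact. The optimised structure has a C6-C3 distance of 1.75 Å at the transition state. The forecast of 2.35 Å for C6-C3 came out 0.60 Å too long. For comparison, the path ends at a C6-C3 distance of 1.51 Å at the product end of the path.

I go to the carbon-oxygen contact. The same structure holds a C5-O8 distance of 2.37 Å at the transition state. The forecast of 1.85 Å for C5-O8 came out 0.52 Å too short. The finished ring has a C5-O8 distance of 1.38 Å at the product end of the path.

How far have the bonds come? Charges are IAO charges and bond orders are Wiberg bond orders in the IAO basis, at B3LYP-D3(BJ)/def2-SVP. The two new contacts show C6-C3 with a bond order of 0.61 at the transition state and C5-O8 with a bond order of 0.15. The two old frames show C6-C5 with a bond order of 1.22 and C3-O8 with a bond order of 1.47. I convert the new contacts to progress: C6-C3 stands at 62% of its change in bond order, and C5-O8 stands at 15% of its change in bond order. On average the two forming bonds stand at 38% of their change in bond order. On the position of the saddle point along the path, the blind forecast that the transition state would be central does not hold: the saddle point is early. Along the path C6-C3 changes before C5-O8. The blind forecast that C5-O8 would lead and C6-C3 would lag does not hold. The path has a single stage.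

Charge is the next thing I check. Partner A has taken up 0.37 e of charge at the transition state, and partner B has given up 0.37 e of charge at the transition state.

Energy comes last. What follows is free energy (harmonic, 1 M) at ωB97M-V/def2-TZVP on geometries from B3LYP-D3(BJ)/def2-SVP in the gas phase wherever nothing else is named, with each barrier counted from the separated molecules. Between the two sides of the step the calculation has a -11.6 kcal/mol reaction energy in free energy (harmonic, 1 M) between the separate, relaxed molecules of the two sides at ωB97M-V/def2-TZVP//B3LYP-D3(BJ)/def2-SVP in the gas phase. What does it cost to bend the partners? The electronic distortion energy of partner B at B3LYP-D3(BJ)/def2-SVP in the gas phase, 10.8 kcal/mol, is smaller than that of partner A, 24.5 kcal/mol. The 24.5 kcal/mol of electronic energy to distort partner A, the 10.8 kcal/mol of electronic energy to distort partner B and the electronic interaction energy of -10.8 kcal/mol between them add up to the barrier of 24.5 kcal/mol in electronic energy above the separated molecules at B3LYP-D3(BJ)/def2-SVP in the gas phase. I end on the climb in free energy, where the calculation gives a barrier of 38.7 kcal/mol in free energy (harmonic, 1 M) above the separated molecules at ωB97M-V/def2-TZVP//B3LYP-D3(BJ)/def2-SVP in the gas phase. The blind forecast of 29.0 kcal/mol for the barrier in free energy (harmonic, 1 M) above the separated molecules at ωB97M-V/def2-TZVP//B3LYP-D3(BJ)/def2-SVP in the gas phase came out 9.7 kcal/mol too low.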